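`N#C[C:4]([CH:7]=[CH2:9])=[CH2:8].C=C[CH:6]=[O:3]`

Student: How high is the barrier for this ring closure, and how far does the number depend on the level at which it is quoted?

Tutor: Begin with the bonds. C8-C6 forms and C9-O3 forms; these are the two new bonds. Around them the drawn structures rearrange: C8-C4 drops to a single bond, C7-C9 drops to a single bond, C6-O3 drops to a single bond, and C4-C7 rises to a double bond. The four-carbon unit C8, C4, C7, C9 belongs to `N#C[C:4]([CH:7]=[CH2:9])=[CH2:8]`, which carries a cyano group on C4. The other molecule, `C=C[CH:6]=[O:3]`, reacts through its carbon-oxygen double bond, and its vinyl group stays as it is on C6. The result is `C=C[C@@H:6]1[CH2:8][C:4](C#N)=[CH:7][CH2:9][O:3]1`, a ring with one oxygen atom in it.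

At the saddle point the reacting atoms form a ring of six atoms, and the arrangement is endo. That saddle point and the minima on both sides were optimised at B3LYP-D3(BJ)/def2-SVP; each other level is a single point on those geometries.

What stays open, then? How high is the barrier at the geometry's own level? What do the other two levels give for it? And what does each give for the reaction energy?

A convention comes before any energy: unless something else is named, an energy here is an electronic energy at B3LYP-D3(BJ)/def2-SVP in the gas phase, and a barrier is counted from the separated molecules.

For the barriers, with the saddle point and the minima on both sides kept as optimised at B3LYP-D3(BJ)/def2-SVP, the barrier in electronic energy above the separated molecules in the gas phase comes to 22.2 kcal/mol at B3LYP-D3(BJ)/def2-SVP, 28.0 kcal/mol at ωB97M-V/def2-TZVP and 28.3 kcal/mol at ωB97X-D/6-311+G(d,p).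

Now the reaction energies. At the geometry's own level the calculation finds a -25.0 kcal/mol reaction energy in electronic energy between the separate, relaxed molecules of the two sides at B3LYP-D3(BJ)/def2-SVP in the gas phase. The next level in the same order has a -25.9 kcal/mol reaction energy in electronic energy between the separate, relaxed molecules of the two sides at ωB97M-V/def2-TZVP//B3LYP-D3(BJ)/def2-SVP in the gas phase. The remaining level comes out with a -25.2 kcal/mol reaction energy in electronic energy between the separate, relaxed molecules of the two sides at ωB97X-D/6-311+G(d,p)//B3LYP-D3(BJ)/def2-SVP in the gas phase.

That leaves the shifts of the barrier, in the same order of levels. Set against B3LYP-D3(BJ)/def2-SVP, ωB97M-V/def2-TZVP//B3LYP-D3(BJ)/def2-SVP raises the barrier, counted from the separated molecules, by 5.8 kcal/mol, both in electronic energy in the gas phase. Set against B3LYP-D3(BJ)/def2-SVP, ωB97X-D/6-311+G(d,p)//B3LYP-D3(BJ)/def2-SVP raises the barrier, counted from the separated molecules, by 6.1 kcal/mol, both in electronic energy in the gas phase.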